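Take the drawing with me, `O=[C:2]1[CH2:3]/[C:4](=C\Cc2ccccc2)[O:1]1`, and read it atom by atom before you think about energy. You are looking at a four-membered lactone ring. C2 carries the carbonyl oxygen and is bonded to O1 and to C3. C3 is a plain methylene that carries two hydrogens and sits between C2 and C4. C4 closes the ring back to O1, and it also carries an exocyclic double bond to a carbon that bears a benzyl group. So every ring atom has a different neighbourhood, and you can already see that the two halves of the ring are different.

Which bonds have to change? C3-C4 breaks and C2-O1 breaks. In the same step C3-C2 rises to a double bond and O1-C4 rises to a double bond. C2 keeps its carbonyl oxygen and leaves with C3 as `C=C=O`. C4 leaves with O1 and the benzyl-bearing chain as `O=C=CCc1ccccc1`.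

As drawn, from left to right, this step is a [2+2] cycloreversion of a 4-alkylidene beta-lactone to two ketenes.

What would you guess from the drawing alone? The forecaster reasoned that C2-O1 should be the weaker bond of the ring and should stretch and break first. It mistakenly expected a push from the lone pair of the ring oxygen to assist that cleavage; that oxygen is the leaving atom, and such a push would come from the carbonyl oxygen. It expected an acylium-like centre to build up at C2, and enolate-like character to build up on O1 and C4. The forecaster concluded that C3-C4 should give way only then. The forecaster judged that the fragmentation should be strongly uphill, since two sigma bonds would be traded for two cumulated pi systems. It thought that so uphill a step should have a late transition state, with C2-O1 essentially gone and C3-C4 already long. The forecaster reasoned that the alkyl substituent on the exocyclic carbon bonded to C4 should bring the barrier somewhat below that of the unsubstituted dimer. The forecaster pictured the carbon-oxygen cleavage largely completed before the carbon-carbon cleavage started in earnest; it expected a path in two stages through a single saddle point.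

Now let us walk along the path. Energies are given in electronic energy at B3LYP-D3(BJ)/def2-SVP in the gas phase, unless something else is named, and a barrier is counted from the minimum at the reactant end of the path. By bond order is meant the Wiberg bond order in the IAO basis.

Begin at the low end of the stretch where the bonds change. How long are the two ring bonds there, and what is the energy?

At 2% of the stretch of the path in which the bonds change the electronic energy at B3LYP-D3(BJ)/def2-SVP in the gas phase is 21.5 kcal/mol above the minimum at the reactant end of the path, with C3-C4 at 1.51 Å (bond order 0.98), C2-O1 at 1.44 Å (0.91).

Now move on to the top of the path. Where does the transition state lie? The transition state lies at 56% of the stretch of the path in which the bonds change. As to its position, the blind forecast that the transition state would be late does not hold: judged by how far the bond changes have come, the transition state is central.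

How high is this saddle point? The calculation arrives at a barrier of 48.9 kcal/mol in electronic energy above the minimum at the reactant end of the path at B3LYP-D3(BJ)/def2-SVP in the gas phase. Beside it stands a barrier of 50.7 kcal/mol in electronic energy above the minimum at the reactant end of the path at ωB97M-V/def2-TZVP//B3LYP-D3(BJ)/def2-SVP in the gas phase. On the height, the blind forecast of 48.0 kcal/mol for the barrier in electronic energy above the minimum at the reactant end of the path at B3LYP-D3(BJ)/def2-SVP in the gas phase came out 0.9 kcal/mol too low, which counts as a hit.

Stay at the saddle point for a moment and compare the two ring bonds. Which of them has come further by then? C2-O1 is further along than C3-C4 at the transition state.

You can follow the same pair along the whole stretch, and that is the next thing to ask: at what point does each of the two bonds reach its midpoint? C2-O1 is half changed at 31% of the stretch of the path in which the bonds change. C3-C4 is half changed at 67% of that stretch. The blind forecast that C2-O1 would change before C3-C4 along the path holds: along the path C2-O1 changes before C3-C4.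

And what about the shape of the path, taken from one side to the other? The forecast that the path would run in two stages does not hold: along the path the bonds change in one stage.

Now go to the last point we will visit, and look at the same two ring bonds once more. How do they stand there, and what is the energy?

At 97% of the stretch of the path in which the bonds change the electronic energy at B3LYP-D3(BJ)/def2-SVP in the gas phase is 35.0 kcal/mol above the minimum at the reactant end of the path, with C3-C4 at 2.43 Å (bond order 0.10), C2-O1 at 2.78 Å (0.02). At 97% of that stretch the path is not yet at its end: the energy there lies 10.3 kcal/mol above the minimum at the product end of the path. The step as a whole has a 24.7 kcal/mol reaction energy in electronic energy between the minima at the two ends of the path at B3LYP-D3(BJ)/def2-SVP in the gas phase.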